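What can be read off the drawing before any number is asked for? The reactant `C=[C:3]=[C:4](C)/[N:7]=[N:8]/C` is a chain whose reacting atoms run C3, C4, N7, N8. C3 is the middle carbon of an allene and carries a terminal methylene end. C4 bears a methyl group and is joined to N7. N8, the outer nitrogen of the azo unit, bears the other methyl group. The product `C=[C:3]1[N:8](C)[N:7]=[C:4]1C` is a ring of four atoms, and the methylene end stays outside it as a double bond on C3. The drawn change is this: N8-C3 forms, C4-C3 drops to a single bond, C4-N7 rises to a double bond, and N7-N8 drops to a single bond. Both methyl groups are drawn alike on the two sides.

What would one expect from this alone? The forecaster reasoned that the step is an electrocyclic closure of a four-atom array with a bond growing between its two ends. It thought that the allene carbon should be cheap to turn into a trigonal ring carbon, and that the lone pair on the outer nitrogen should help the overlap. Against this, the forecaster judged that the small ring with two adjacent nitrogens would leave the step roughly thermoneutral or mildly uphill. The barrier was therefore expected to lie somewhat below that of a plain diene closing to a cyclobutene. For the same reason the forecaster held that the saddle point should sit midway between the two ends. A lone bond-forming event coupled to the rotation of the ends should, it thought, give one continuous stage.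

Two conventions have to be fixed. On the energies, energies are given in electronic energy at B3LYP-D3(BJ)/def2-SVP in the gas phase, unless something else is named, and a barrier is counted from the minimum at the reactant end of the path. On the bonds, by bond order is meant the Wiberg bond order in the IAO basis, by charge the IAO charge.

Where do the two ends of the chain stand at the start of the stretch? The calculation finds that 3% into the stretch of the path in which the bonds change, the electronic energy at B3LYP-D3(BJ)/def2-SVP in the gas phase stands at 12.7 kcal/mol above the minimum at the reactant end of the path; N8-C3 is 2.39 Å long (bond order 0.13).

How high is the top? The calculation gives a 24.8 kcal/mol barrier in electronic energy above the minimum at the reactant end of the path at B3LYP-D3(BJ)/def2-SVP in the gas phase. Beside it stands a 27.6 kcal/mol barrier in electronic energy above the minimum at the reactant end of the path at ωB97M-V/def2-TZVP//B3LYP-D3(BJ)/def2-SVP in the gas phase. On the height, the blind forecast of 27.0 kcal/mol for the barrier in electronic energy above the minimum at the reactant end of the path at B3LYP-D3(BJ)/def2-SVP in the gas phase came out 2.2 kcal/mol too high.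

Where on the path does that top lie? According to the calculation, the transition state comes at 47% of the stretch of the path in which the bonds change, and N8-C3 reaches half of its change at 50% of that stretch. On the position, the blind forecast that the transition state would be central holds: judged by how far the bond changes have come, the transition state is central.

What does the contact between nitrogen and carbon look like beyond the top? The calculation finds that 75% into the stretch of the path in which the bonds change, the electronic energy at B3LYP-D3(BJ)/def2-SVP in the gas phase stands at 15.3 kcal/mol above the minimum at the reactant end of the path; N8-C3 is 1.76 Å long (bond order 0.82).

One question is left, on the form of the path as a whole: the blind forecast that the path would run in one stage holds: along the path the bonds change in one stage.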